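An amino group and a ring hydrogen sit on neighbouring ring carbons in this step: `c1nc([NH2:6])[cH:9]o1>>c1nc([NH3+:6])[c-:9]o1`. A hydrogen-nitrogen bond forms and a carbon-hydrogen bond breaks: this pattern the step shares with the other members of its class, steps that start from one molecule, all from two public data sets, all recomputed at one level. Membership goes by the changing bonds and by which of them share an atom, not by what else the molecule bears; the largest member has 9 non-hydrogen atoms. The reactant, `[NH2:6]c1[cH:9]ocn1`, is an oxazole with an amino group on one ring carbon. Its ring has five atoms: one oxygen, one nitrogen and three carbons. The amino nitrogen N6 carries two hydrogens and is bonded to a ring carbon that has no hydrogen of its own. That ring carbon has the ring nitrogen on one side and C9 on the other. C9 is the reacting carbon: it carries the hydrogen H9 and is also bonded to the ring oxygen. The two reacting atoms are not bonded to each other; one ring carbon stands between them. The remaining ring carbon lies between the oxygen and the nitrogen and bears a hydrogen. The reaction takes H9 off C9 and puts it on N6: C9-H9 breaks and N6-H9 forms. The product, `[NH3+:6]c1[c-:9]ocn1`, has a new ammonium group: N6 now bears three hydrogens and a formal positive charge. C9 has lost its hydrogen and bears a formal negative charge. Both barriers count from the minimum at the reactant end of the path, at B3LYP-D3(BJ)/def2-SVP in the gas phase, with geometries and harmonic frequencies of that level; in this class one molecule passes through the saddle point. At absolute zero the vibrations still hold energy, the zero-point energy; its change up to the saddle point corrects the electronic barrier. This step's barrier: 80.9 kcal/mol in electronic energy, 77.8 kcal/mol with zero-point energy; the correction is -3.1 kcal/mol. Over 197 counted steps of the class: a median correction of -3.7 kcal/mol, -4.3 kcal/mol to -3.2 kcal/mol for four in five; this step's correction lies over that range. An estimate for a further step of the class: its electronic barrier with 3.7 kcal/mol taken off, give or take 0.6 kcal/mol; at least four counted steps in five bear that out. For this step the median correction gives 77.2 kcal/mol, the computed barrier 77.8 kcal/mol: a gap of 0.6 kcal/mol, inside the margin; the margin is the longer of that range's two sides from the median, so a step beyond the end nearer the median can still lie inside it.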